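The ethyl member: `CC[C:2]1=[CH:3][CH2:6][N:9]=[N:8][C@@H:1]1c1ccccc1>>CC/[C:2]([CH:3]=[CH2:6])=[CH:1]/c1ccccc1.[N:9]#[N:8]`

The fluoro member: `F[C:2]1=[CH:3][CH2:6][N:9]=[N:8][C@H:1]1c1ccccc1>>F/[C:2]([CH:3]=[CH2:6])=[CH:1]/c1ccccc1.[N:9]#[N:8]`

As drawn, from left to right, either reaction is a retro-Diels-Alder loss of dinitrogen from a 3,6-dihydropyridazine to a diene.

Same in both: the starting molecule has a six-membered ring with two adjacent nitrogens and one carbon-carbon double bond. Going round the ring, the atoms run C1, C2, C3, C6, N9, N8 and back to C1. C3-C2 is the carbon-carbon double bond and N8-N9 the nitrogen-nitrogen double bond. C6 is a methylene, C3 carries one hydrogen, and C1 carries one hydrogen and a phenyl ring. Two bonds break, C6-N9 and C1-N8, and no bond forms between atoms that were unconnected. The remaining changes are in bonds already there: C3-C2 drops to a single bond, C2-C1 and C6-C3 each rise to a double bond, and N8-N9 rises to a triple bond.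

The one difference is the group on C2: an ethyl group in the ethyl member, a fluorine atom in the fluoro member. C2 breaks no bond itself, but it sits right next to C1, which loses its bond to N8. The products are dinitrogen, made of N8 and N9, and an open-chain diene running C6, C3, C2, C1, with a terminal methylene at C6, the phenyl ring on C1 and the member's own group on C2.

No lower barrier is named where the two lie within 1.0 kcal/mol; all barriers here come from one level, B3LYP-D3(BJ)/def2-SVP, in the gas phase; both kinds of energy are asked on one set of geometries, optimised at B3LYP-D3(BJ)/def2-SVP, with the harmonic frequencies from there; both members' barriers are counted from the reactant at its lowest located minimum; 298.15 K and 1 atm, ideal gas, are the conditions of the free energies.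

The ethyl member comes to a barrier of 10.3 kcal/mol in electronic energy, the fluoro member to one of 8.2 kcal/mol; the gap is 2.1 kcal/mol, and the lower barrier is the fluoro member's.

For the ethyl member the barrier in free energy is 8.1 kcal/mol, for the fluoro member it is 6.8 kcal/mol: the two lie 1.3 kcal/mol apart, and the fluoro member has the lower barrier.

The ethyl member's barrier moves by -2.2 kcal/mol from electronic energy to free energy, the fluoro member's by -1.4 kcal/mol; the gap between the two, counted as the fluoro member's barrier less the ethyl member's, changes from -2.1 kcal/mol to -1.3 kcal/mol, by 0.8 kcal/mol.

Taking the counted pairs of the class together, 315 pairs of 253 reactions, the median size of a barrier's move is 1.8 kcal/mol, that of a gap's move 0.4 kcal/mol; 0.7 kcal/mol or less holds for eight of ten gaps; of the 144 pairs whose gap is called in electronic energy, the order is kept in free energy by 120, turned round by none and too close to call for 24; this pair is one of those counted.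

Where a further pair of the class comes in, what the gap is in electronic energy serves as the estimate in free energy, and 0.7 kcal/mol is what eight of ten keep within; a barrier by itself moves by 1.8 kcal/mol in the median, at least twice as far as a gap (0.4 kcal/mol); what is counted is how the change of the kind of energy carries through a pair, not the error of the harmonic treatment.

This pair's own move of the gap, 0.8 kcal/mol, lies beyond the 0.7 kcal/mol of eight in ten; the fluoro member has the lower barrier in electronic energy and in free energy alike: the order holds.

How often such an estimate holds was counted on some computed cases of the class; for further cases it may hold less often.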